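I make molecules for a living, so I start with the drawings. The first partner is `CC(C)/[CH:6]=[S+:4]/[O-:3]`: C6 carries an isopropyl group and one hydrogen, and it is double-bonded to S4, which holds O3. The second partner is `COC[C:7]#[C:1]C`: C1 carries a methyl group, C7 carries a methoxymethyl group, and a triple bond joins C1 to C7. The whole step as drawn is `CC(C)/[CH:6]=[S+:4]/[O-:3].COC[C:7]#[C:1]C>>COC[C:7]1=[C:1](C)[C@@H:6](C(C)C)[S:4][O:3]1`.

Reading across the arrow, C6-C1 forms and O3-C7 forms. C6-S4 drops to a single bond, and C1-C7 is drawn double in the product. The product holds a five-membered ring made of C7, C1, C6, S4 and O3.

The step drawn here, read from left to right, is a 1,3-dipolar cycloaddition of a sulfine (a thiocarbonyl oxide) to an alkyne. This sulfine has two forms, and this step starts from the one with the larger group on carbon across from the oxygen; its barrier and reaction energy count from that form alone.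

The saddle point and the minima on both sides were optimised at B3LYP-D3(BJ)/def2-SVP, and at the saddle point the reacting atoms form a ring of five atoms. The other two levels are single points on those same geometries. How high is the barrier at the geometry's own level? What happens to that number when the basis set changes, and what happens when the functional changes as well?

For the numbers, unless something else is named, barriers are counted from the separated molecules and given in electronic energy, in the gas phase, at B3LYP-D3(BJ)/def2-SVP. Take first the level that changes the basis set alone. With B3LYP-D3(BJ)/def2-SVP as the reference, B3LYP-D3(BJ)/def2-TZVP//B3LYP-D3(BJ)/def2-SVP gives a barrier, counted from the separated molecules, that is 8.3 kcal/mol higher, in electronic energy in the gas phase. Next comes the level that changes the functional and keeps that basis set. With B3LYP-D3(BJ)/def2-SVP as the reference, ωB97M-V/def2-TZVP//B3LYP-D3(BJ)/def2-SVP gives a barrier, counted from the separated molecules, that is 10.6 kcal/mol higher, in electronic energy in the gas phase.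

A paper quotes the barrier itself, always at some level. For this saddle point, on the geometries optimised at B3LYP-D3(BJ)/def2-SVP, the saddle point's and those of the minima on both sides, the barrier in electronic energy above the separated molecules in the gas phase comes to 11.0 kcal/mol at B3LYP-D3(BJ)/def2-SVP, 19.3 kcal/mol at B3LYP-D3(BJ)/def2-TZVP and 21.6 kcal/mol at ωB97M-V/def2-TZVP.

Now the reaction energies. The calculation puts the step at a reaction energy of -65.5 kcal/mol between the separate, relaxed molecules of the two sides, in electronic energy at B3LYP-D3(BJ)/def2-SVP in the gas phase. For the same two sides, the next figure is a reaction energy of -44.9 kcal/mol between the separate, relaxed molecules of the two sides, in electronic energy at B3LYP-D3(BJ)/def2-TZVP//B3LYP-D3(BJ)/def2-SVP in the gas phase. The third figure for this step is a reaction energy of -52.2 kcal/mol between the separate, relaxed molecules of the two sides, in electronic energy at ωB97M-V/def2-TZVP//B3LYP-D3(BJ)/def2-SVP in the gas phase.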